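Start from the drawing. In `[CH2:8]=[CH:9][C:7](=[OH+])/[CH:2]=[CH:6]/[c:1]1ccco1` the carbon C7 carries the protonated carbonyl oxygen, which bears the formal positive charge, and two alkenyl arms branch off C7. One arm has no substituent: C9 sits on C7, and C8, a terminal methylene end, is doubly bonded to C9. The other arm runs from C7 to C2, and C2 is doubly bonded to C6. C6 has one hydrogen and carries the furan ring, attached through C1. Counted along the backbone, C8, C9, C7, C2 and C6 make a chain of five carbons with the oxygen-bearing carbon in the middle. The two chain ends differ: C8 has two hydrogens and no substituent, and C6 has the furyl group.

The step as drawn: `[OH+]=[C:7]([CH:9]=[CH2:8])/[CH:2]=[CH:6]/[c:1]1ccco1>>O[C:7]1=[CH:2][C@H:6]([c:1]2ccco2)[CH2:8][CH+:9]1`.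

Reading across the arrow, the two chain ends are unbonded on the left and bonded on the right, so C8-C6 forms. C8-C9 drops to a single bond, and C2-C6 drops to a single bond. One bond forms and none breaks. The product holds a new five-membered carbon ring. In it C7 bears the oxygen, now drawn as a hydroxy group, and has a double bond to C2, while the formal positive charge is drawn on C9. C6 is a stereocentre in the product and still holds the furyl group, and C8 is now a ring methylene between C6 and C9. What does it cost to get from the left structure to the right one?

Each number in a solvent rests on single points at the gas-phase geometries, in electronic energy at B3LYP-D3(BJ)/def2-SVP, and is set against the gas phase; the barrier is counted from the minimum at the reactant end of the path; up to 0.5 kcal/mol counts as about the same. The calculation gives a barrier of 27.1 kcal/mol in the gas phase. The conductor-like model lowers the barrier by 2.7 kcal/mol in acetonitrile and lowers it by 1.5 kcal/mol in toluene. The bond being made throughout is C8-C6, between the methylene end and the furyl-bearing carbon. SMD lowers the barrier by 3.9 kcal/mol in acetonitrile and lowers it by 2.3 kcal/mol in toluene. Between the conductor-like model and SMD the barrier differs most for acetonitrile: by 1.2 kcal/mol, SMD's being the lower. C6 is the carbon that carries the furan ring through C1. Charges are IAO charges. The labelled atoms are the five chain carbons C8, C9, C7, C2 and C6 and the furan carbon C1 attached to C6; at them C8-C6 forms, C8-C9 drops to a single bond and C2-C6 drops to a single bond. At the transition state the labelled atoms bear 0.26 e less charge, signs aside, than at the reactant end of the path. Of every 100 steps computed alike whose labelled atoms bear over 0.10 e less charge, signs aside, at the transition state, acetonitrile in the conductor-like model lowers the barrier in 31, leaves it about the same in 36 and raises it in 33: this step is one of the 31 with the lower barrier; in SMD acetonitrile lowers this step's barrier.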